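Of the two carbons bonded to sulfur in `C[Si](C)(C)[C:8]1=[CH:7][CH2:6][S:1](=O)(=O)[C@@H:9]1C>>C[Si](C)(C)/[C:8](=[CH:9]/C)[CH:7]=[CH2:6].O=[S:1]=O`, C9 bears a methyl group and one hydrogen and is a stereocentre, whereas C6 is a methylene carbon. Next to C9 stands C8, which carries the trimethylsilyl group; next to C6 stands C7, which carries one hydrogen. The reactant is a five-membered ring of S1, C6, C7, C8 and C9, a cyclic sulfone in which S1 bears two oxygen atoms and C7 and C8 share the ring's one carbon-carbon double bond. The reaction takes the sulfur atom out of this ring: C9-S1 breaks and C6-S1 breaks in the same step, and S1 departs with its two oxygen atoms as sulfur dioxide. The four ring carbons remain as an open chain, a diene. In that chain, C9-C8 rises to a double bond, C7-C6 rises to a double bond, and C8-C7 drops to a single bond. C9 is now an alkene carbon bearing the methyl group, and C6 is a methylene end.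

This reaction's class has a card (a summary in numbers, counted over reactions of one class), which rests on 36 reactions of our own computing; each is, as drawn, a cheletropic loss of sulfur dioxide from a 3-sulfolene to a diene; without exception they start from a 2-methyl-3-sulfolene with a group at position 3, or a 2-phenyl-3-sulfolene with a group at position 3 or 4; for each the path counted is the one that forms the new stereogenic double bond in the (E) form. Energies are electronic energies at ωB97M-V/def2-TZVP//B3LYP-D3(BJ)/def2-SVP in the gas phase; a barrier counts from the minimum at the reactant end of the path. Half of the card's barriers lie under 36.9 kcal/mol, half over it; the middle eight tenths reach from 29.6 kcal/mol to 38.4 kcal/mol. How far the median of the others carries as an estimate, the members show: left out in turn and given it, they are missed by 2.7 kcal/mol on the mean; for 53% of them it lies within two kcal/mol. For this reaction the estimate, the median of the other members, is 36.9 kcal/mol. 37.9 kcal/mol is the barrier from this reaction's own calculation. The range of eight in ten of the card's barriers has this one inside it. Estimate and calculation lie 1.0 kcal/mol apart, the estimate too low; on the mean the card errs by 2.7 kcal/mol, so this miss is the smaller. The two breaking bonds go by length on the card: the shorter of each reaction with the shorter ones, the longer with the longer; at the saddle point, for the shorter breaking bond (C9-S1 here) the card's middle eight tenths run from 2.13 Å to 2.29 Å, the card's estimate is 2.22 Å, the calculated length 2.28 Å; for the longer breaking bond (C6-S1 here) the card's middle eight tenths run from 2.41 Å to 2.49 Å, the card's estimate is 2.46 Å, the calculated length 2.42 Å.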